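Look at what surrounds the reacting atoms in `O=[C:7]([S:6][C@H]1N=N[C@H](S1)NC(Nc1cc(C(F)(F)F)ccc1)=S)[O-:1].[CH3:4][Br:5]>>c1(cc(C(F)(F)F)ccc1)NC(N[C@H]1S[C@H](N=N1)[S:6][C:7](=O)[O:1][CH3:4])=S.[Br-:5]`. O1 carries the negative charge and sits on C7, which also bears a doubly bonded oxygen and S6. S6 joins C7 to a ring carbon. That ring has five members: two carbons, two nitrogens and a sulfur. Its other carbon carries a thiourea arm that ends in an aryl ring with a trifluoromethyl group. On the other partner, C4 is a plain methyl carbon bonded to Br5. In the products O1-C4 is a new bond and C4-Br5 is lost, with bromide as the second product.

In kind, the step is an SN2 attack on an alkyl halide by a thiocarbonate anion.

How high is the barrier of this step, and how many different numbers can honestly go by that name for one and the same saddle point?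

First the convention: gas-phase electronic energy is meant, measured from the separated molecules, where nothing else is named. The source of both energies and geometries is OrbMol v2, which is a neural network potential. The saddle point of this step shows a barrier of 13.7 kcal/mol above the isolated molecules, in electronic energy. The barrier belongs to a single initial conformer.

The next kind of energy on my list is free energy, with the low modes treated after Grimme. That treatment scores each vibration somewhere between a plain oscillator and a free rotor, closer to the rotor the softer the vibration. On that footing the saddle point shows a barrier of 25.7 kcal/mol above the separate molecules, in free energy (298 K and 1 atm, Grimme's treatment of low modes). The barrier from the separated molecules climbs by 12.0 kcal/mol when free energy replaces electronic energy.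

The substrate and the bromomethane have stood apart in all of this. What does the count look like with the two held as one unit? The same saddle point then shows a barrier of 21.4 kcal/mol above the complex of the two partners, in electronic energy, and counting from the two partners' complex instead of the isolated molecules adds 7.7 kcal/mol to the electronic barrier. In free energy it shows a barrier of 22.9 kcal/mol above the two partners' complex, in free energy. The potential imitates ωB97M-V with def2-TZVPD.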